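`COC(=O)[C:5]1=[C:6](c2cccc([N+](=O)[O-])c2)[CH2:1][N:7]=[N:4][CH2:2]1`

What has to happen to the bonds of this ring for it to lose dinitrogen, and how much does the barrier of that step depend on the way it is computed?

The bonds to name are C1-N7, C2-N4, C1-C6, C5-C2, N4-N7 and C6-C5, and all six stand in the reaction as drawn: `COC(=O)[C:5]1=[C:6](c2cccc([N+](=O)[O-])c2)[CH2:1][N:7]=[N:4][CH2:2]1>>COC(=O)[C:5]([C:6](c1cccc([N+](=O)[O-])c1)=[CH2:1])=[CH2:2].[N:7]#[N:4]`. The step drawn here, read from left to right, is a retro-Diels-Alder loss of dinitrogen from a 3,6-dihydropyridazine to a diene.

Start with the reactant. It is a six-membered ring, and walking round it gives C5, C6, C1, N7, N4, C2 and back to C5. C5 and C6 are joined by a double bond, and so are N7 and N4. C1 and C2 are methylene carbons, each bearing two hydrogens: C1 links N7 to C6, and C2 links N4 to C5. C5 carries a methyl ester group. C6 carries a phenyl ring with a nitro group in the meta position. N7 and N4 bear no hydrogen and no substituent.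

Two bonds break, C1-N7 and C2-N4, and both are carbon-nitrogen single bonds. No bond forms between atoms that are apart in the reactant; the other changes are changes of order along bonds already drawn. N4-N7 rises to a triple bond, and the two nitrogens depart as `N#N`. C1-C6 rises to a double bond, C5-C2 rises to a double bond, and C6-C5 drops to a single bond. The diene `[CH2:2]=[C:5]([C:6](=[CH2:1])c1cccc([N+](=O)[O-])c1)C(=O)OC` is open-chain, and its two new double bonds end in the methylene carbons C1 and C2. No hydrogen moves between atoms, and the ester group and the nitro group keep all their bonds as drawn.

Geometries from B3LYP-D3(BJ)/def2-SVP; on them electronic energies in the gas phase, barriers from the reactant at its lowest located minimum. 11.0 kcal/mol at B3LYP/def2-SVP, 10.8 kcal/mol at B3LYP-D3(BJ)/def2-SVP: this step's barrier moves by -0.2 kcal/mol between the two. In its class, 326 steps computed alike, the same change comes to -0.2 kcal/mol in the median and to between -0.8 kcal/mol and +0.4 kcal/mol in eight of ten: this step lies inside that span. The class's median move, -0.2 kcal/mol, is small: what counts on a next step of this class computed alike is the allowance: the barrier at B3LYP/def2-SVP with the median added came within 0.6 kcal/mol of the barrier at B3LYP-D3(BJ)/def2-SVP in eight of ten or more of these steps. On this step itself 11.0 kcal/mol with the median added gives 10.8 kcal/mol, 0.0 kcal/mol from the 10.8 kcal/mol at B3LYP-D3(BJ)/def2-SVP: within that allowance.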